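Two new carbon-carbon bonds have to form, and I start there. The diene `FC(F)(F)/[CH:4]=[CH:8]/[CH:3]=[CH2:5]` offers its ends, C5 and C4. The ketone `C=CC(=O)[CH:7]=[CH2:2]` offers C7 and C2 of one vinyl group, with C7 on the carbonyl carbon. C7-C2 drops to a single bond. C5-C3 drops to a single bond. C8-C4 drops to a single bond. C3-C8 rises to a double bond. That much is common ground.

The fork lies in the pairing. In one pairing C5-C7 and C4-C2 form, and that pairing goes by the name meta. In the other C5-C2 and C4-C7 form, and that one goes by the name ortho. Each pairing comes in two versions, exo and endo. Exo meta gives `C=CC(=O)[C@@H:7]1[CH2:5][CH:3]=[CH:8][C@@H:4](C(F)(F)F)[CH2:2]1`. Exo ortho gives `C=CC(=O)[C@H:7]1[CH2:2][CH2:5][CH:3]=[CH:8][C@@H:4]1C(F)(F)F`. Endo ortho gives `C=CC(=O)[C@@H:7]1[CH2:2][CH2:5][CH:3]=[CH:8][C@@H:4]1C(F)(F)F`. Endo meta gives `C=CC(=O)[C@H:7]1[CH2:5][CH:3]=[CH:8][C@@H:4](C(F)(F)F)[CH2:2]1`. Every product has a ring of six atoms. In the ortho products C4, bearing the trifluoromethyl group, is bonded to C7. In the meta products C2 stands between C4 and C7. Every transition state has the reacting atoms in a ring of six atoms, with the ketone's carbonyl group s-cis to the reacting C7-C2 double bond.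

Three things are open. How far have the new bonds come at each saddle point? How high is each barrier? Do the two bonds of a pairing stand level, or does one run ahead?

For the progress I need a scale. The bond orders are of Wiberg's kind, in the IAO basis, at B3LYP-D3(BJ)/def2-SVP. I take exo meta now. The optimised structure has C5-C7 at 2.48 Å and C4-C2 at 2.11 Å at the transition state of the exo meta path. On average the two forming bonds stand at 34% of their change in bond order. Exo ortho is next, with C5-C2 at 2.03 Å and C4-C7 at 2.54 Å at the transition state of the exo ortho path. On average the two forming bonds stand at 35% of their change in bond order. Endo ortho then shows C5-C2 at 2.04 Å and C4-C7 at 2.55 Å at the transition state of the endo ortho path. On average the two forming bonds stand at 34% of their change in bond order. Endo meta remains, with C5-C7 at 2.49 Å and C4-C2 at 2.10 Å at the transition state of the endo meta path. On average the two forming bonds stand at 34% of their change in bond order. Where on the way do these saddle points stand? The transition state is early in all four paths.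

Now the heights, one path at a time. Energies are given in electronic energy at ωB97M-V/def2-TZVP//B3LYP-D3(BJ)/def2-SVP in the gas phase, unless something else is named, and a barrier is counted from the separated molecules. Exo meta has a 15.7 kcal/mol barrier in electronic energy above the separated molecules at ωB97M-V/def2-TZVP//B3LYP-D3(BJ)/def2-SVP in the gas phase on the exo meta path. Exo ortho has a 16.3 kcal/mol barrier in electronic energy above the separated molecules at ωB97M-V/def2-TZVP//B3LYP-D3(BJ)/def2-SVP in the gas phase on the exo ortho path. Endo ortho has a 14.3 kcal/mol barrier in electronic energy above the separated molecules at ωB97M-V/def2-TZVP//B3LYP-D3(BJ)/def2-SVP in the gas phase on the endo ortho path. Endo meta has a 14.7 kcal/mol barrier in electronic energy above the separated molecules at ωB97M-V/def2-TZVP//B3LYP-D3(BJ)/def2-SVP in the gas phase on the endo meta path.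

The two endo paths need a direct look. The barrier in electronic energy above the separated molecules at ωB97M-V/def2-TZVP//B3LYP-D3(BJ)/def2-SVP in the gas phase of the endo ortho path and that of the endo meta path lie 0.4 kcal/mol apart, which counts as about the same. The endo ortho path and the endo meta path lie too close to name a winner.

I turn to each pairing, exo against endo. For ortho, the barrier in electronic energy above the separated molecules at ωB97M-V/def2-TZVP//B3LYP-D3(BJ)/def2-SVP in the gas phase on the exo ortho path, 16.3 kcal/mol, is higher than that on the endo ortho path, 14.3 kcal/mol. For meta, the barrier in electronic energy above the separated molecules at ωB97M-V/def2-TZVP//B3LYP-D3(BJ)/def2-SVP in the gas phase on the endo meta path, 14.7 kcal/mol, and that on the exo meta path, 15.7 kcal/mol, are about the same.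

Which of the two new bonds has come further on each path? Within the exo pair, at the transition state of the exo meta path, C5-C7 is less advanced than C4-C2, and at the transition state of the exo ortho path, C4-C7 is less advanced than C5-C2. Within the endo pair, at the transition state of the endo ortho path, C5-C2 is further along than C4-C7, and at the transition state of the endo meta path, C5-C7 is less advanced than C4-C2.

How even is each pair of new bonds? The exo paths show a synchronicity of 0.76 at the transition state of the exo meta path and a synchronicity of 0.68 at the transition state of the exo ortho path. The endo paths show a synchronicity of 0.63 at the transition state of the endo ortho path and a synchronicity of 0.73 at the transition state of the endo meta path.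

Last, the product side. In rising order of the reaction energy in electronic energy between the separate, relaxed molecules of the two sides at ωB97M-V/def2-TZVP//B3LYP-D3(BJ)/def2-SVP in the gas phase: the exo meta path, -48.8 kcal/mol, and the endo meta path, -48.7 kcal/mol, and the exo ortho path, -48.3 kcal/mol, about the same; the endo ortho path, -45.6 kcal/mol.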